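How far along its path does the saddle point of this step come, and does that place it with the steps of its kind?

Begin at the reactant end of the path, before any bond has started to change. Two molecules stand there, and this is the reaction as drawn: `Cc1cccc([C:1]#[N+:8][S-:9])c1.CO[CH:6]=[CH2:3]>>CO[C@@H:6]1[S:9][N:8]=[C:1](c2cccc(C)c2)[CH2:3]1`. The step drawn here, read from left to right, is a 1,3-dipolar cycloaddition of a nitrile sulfide to an alkene.

Take the partners one at a time. The nitrile sulfide `Cc1cccc([C:1]#[N+:8][S-:9])c1` holds a chain of three atoms: C1, N8 and S9. C1 is triple-bonded to N8, N8 bears a formal positive charge, and S9, bonded to N8, bears a formal negative charge. On C1 sits an aryl ring, and that ring carries a methyl group at a meta position. The other partner, `[CH2:3]=[CH:6]OC`, is methyl vinyl ether. Its double bond joins C3 and C6. C3 is a methylene end with two hydrogens, and C6 carries one hydrogen and a methoxy group, attached through its oxygen.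

Now go to the other end of the reaction. The product `CO[C@H:6]1[CH2:3][C:1](c2cccc(C)c2)=[N:8][S:9]1` is a five-membered ring of three carbons, one nitrogen and one sulfur, and it bears no formal charges. Going round it from C6, one meets S9, N8, C1 and C3, and then C6 again.

Two bonds form. C1-C3 is a new bond between the aryl-bearing carbon and the methylene end. S9-C6 is a new bond between the sulfur and the methoxy-bearing carbon. No bond breaks as drawn, and two bonds change their order. C3-C6 drops to a single bond. C1-N8, drawn triple in the reactant, is drawn double in the product. N8 and S9 stay joined.

The groups stay on their atoms. C1 keeps the aryl ring, C3 keeps its two hydrogens, and C6 keeps the methoxy group and its hydrogen, with its configuration now drawn. The methoxy group thus stands on the ring carbon next to sulfur, the aryl ring stands on the ring carbon next to nitrogen, and the methylene C3 lies between C1 and C6.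

The question now is how far C1-C3 and S9-C6 have come at the saddle point.

At B3LYP-D3(BJ)/def2-SVP in the gas phase: electronic energies, counted from the complex of the two partners; a bond's progress is the share made of its change in Wiberg bond order between the path's two ends. This step's barrier is 11.7 kcal/mol and its reaction energy -34.5 kcal/mol. At the saddle point C1-C3 measures 2.23 Å (bond order 0.29) and S9-C6 measures 3.00 Å (bond order 0.17). At the saddle point the two forming bonds have come 24% of their way on the mean; its class, 410 steps computed alike, has a median of 27%, with eight of ten from 22% to 32%: this step lies inside that span. These steps split at their median reaction energy, -33.6 kcal/mol: the more downhill half has its saddle points at a median of 26%, the other half at 29%: in this class the bonds have come less far at the saddle points of the more downhill steps; this step is of the more downhill half. The 87 classes computed alike, cut in three by their median reaction energies: in the most downhill third (-107.9 kcal/mol to -31.5 kcal/mol) the classes' saddle points lie at a median of 27%, in the middle third at 39%, in the third at the uphill end (-9.5 kcal/mol to +39.7 kcal/mol) at 51%; this step's class, at -33.6 kcal/mol, is of the first third; for related steps textbooks know this direction, the more downhill the earlier the saddle point, as the Hammond postulate. Within 5 points of the median of this step's class: there lie eight of ten or more of its steps, and so much a next step of the class has to allow for; less far the more downhill that next step is. This step's reaction energy is better taken from ωB97M-V/def2-TZVP, which on the same geometries gives -44.4 kcal/mol. At ωB97M-V/def2-TZVP the median reaction energy for this step's class would be about -44 kcal/mol in place of -33.6 kcal/mol.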